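I start with what is drawn. In the 4-pyridyl member, `C[N+:3](C)(C)[N-:5][C:4](=[O:2])[c:6]1ccncc1`, C4 carries O2, the ring through C6, and the formally anionic nitrogen N5. N5 is bonded to the formally cationic nitrogen N3, and N3 bears three methyl groups. The 4-methylphenyl member, `Cc1cc[c:6]([C:4](=[O:2])[N-:5][N+:3](C)(C)C)cc1`, has the same chain.

Now the step itself, `C[N+:3](C)(C)[N-:5][C:4](=[O:2])[c:6]1ccncc1>>C[N:3](C)C.c1c[c:6]([N:5]=[C:4]=[O:2])ccn1`. I read it bond by bond. C6-N5 forms. C6-C4 breaks. N5-N3 breaks. C4-N5 rises to a double bond. The ring has moved from C4 to N5, and N3 departs with its three methyl groups.

What differs between the two? One thing: the group on C4. I locate it relative to the reacting atoms. C6 is a ring atom of that group, and C6 is itself a reacting atom: it gives up C4 and takes on N5. The change therefore sits on an atom that both loses and gains a bond. Opposite C6, the pyridyl ring has a ring nitrogen. The other ring has a carbon with a methyl group there.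

I have two open questions. What does this change do to the barrier? And what does each transition state look like?

I take the barrier now, and I need the energy convention for it. What follows is electronic energy at ωB97M-V/def2-TZVP on geometries from B3LYP-D3(BJ)/def2-SVP in the gas phase wherever nothing else is named, with each barrier counted from the minimum at the reactant end of the path. Going through the pair, from the 4-pyridyl member to the 4-methylphenyl member the barrier in electronic energy above the minimum at the reactant end of the path at ωB97M-V/def2-TZVP//B3LYP-D3(BJ)/def2-SVP in the gas phase goes down by 2.6 kcal/mol, from 40.5 kcal/mol to 37.9 kcal/mol.

Now the transition states, bond by bond. Bond orders are Wiberg bond orders in the IAO basis, at B3LYP-D3(BJ)/def2-SVP. The changed ring meets N5 through C6, so I take C6-N5 and compare it with N5-N3. At the transition state of the 4-pyridyl member, N5-N3 is further along than C6-N5, and at the transition state of the 4-methylphenyl member, C6-N5 is less advanced than N5-N3.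

Next comes the other bond at C6, again against N5-N3. At the transition state of the 4-pyridyl member, C6-C4 is less advanced than N5-N3, and at the transition state of the 4-methylphenyl member, N5-N3 is further along than C6-C4.

How do the two members stand side by side in bond progress? The two members are about the same in the mean share of their change in bond order that the three forming and breaking bonds have made, the share of its change in bond order that C6-N5 has made, the share of its change in bond order that C6-C4 has made, the share of its change in bond order that N5-N3 has made and the synchronicity, all at the transition state.

Where on the path does the saddle point lie? The transition state is central in both members.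

And where does the step end? The reaction energy in electronic energy between the minima at the two ends of the path at ωB97M-V/def2-TZVP//B3LYP-D3(BJ)/def2-SVP in the gas phase for the 4-pyridyl member, -22.4 kcal/mol, and that for the 4-methylphenyl member, -22.7 kcal/mol, are about the same.

I finish with the two barriers on the geometries' own terms. I set a 36.7 kcal/mol barrier in electronic energy above the minimum at the reactant end of the path at B3LYP-D3(BJ)/def2-SVP in the gas phase for the 4-pyridyl member beside a 34.2 kcal/mol barrier in electronic energy above the minimum at the reactant end of the path at B3LYP-D3(BJ)/def2-SVP in the gas phase for the 4-methylphenyl member.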